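What could the forecaster see, and what could it not see? It had the structures, the bonds that change and the question, and it had no number from any calculation. The reaction as drawn is `c1(C)[c:7](nc(nc1NCc1sc(nc1C)C)OC[C@@H]1C[C@@H]1c1ccncc1)[Cl:4].C1CCC[NH:3]1>>c1c(ccnc1)[C@@H]1[C@@H](C1)COc1nc(NCc2sc(nc2C)C)c([c:7]([NH+:3]2CCCC2)n1)C.[Cl-:4]`. The drawing shows an attack by a neutral amine at a chlorine-bearing heteroaryl carbon. In the drawing, C7 is a carbon of the pyrimidine ring and bears Cl4, while N3 is the nitrogen of the pyrrolidine and bears one hydrogen. C7-N3 forms and C7-Cl4 breaks. In the product, N3 keeps its hydrogen and carries a positive formal charge, and Cl4 stands apart as chloride.

What can be argued from the drawing alone? The forecaster reasoned that charge would have to separate in the gas phase, and it thought that this would make the step costly. The forecaster argued that the amino and alkoxy groups would donate strongly into the ring. It expected the methyl group beside C7 to obstruct the approach of the pyrrolidine. The forecaster concluded that these effects would raise the barrier above that of a simple chloropyrimidine. For the geometry, the forecaster reasoned that a deactivated ring would give a late transition state. It expected C7-Cl4 to be clearly stretched, because the chloride would need considerable separation to carry its charge. It expected C7-N3 to come close to a finished bond to an ammonium nitrogen.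

What has to be known now is the height of the barrier, and on what footing that height stands. Behind the geometries and energies stands the neural network potential OrbMol v2. Numbers mean gas-phase electronic energy, measured from the partners' complex. The step comes out with a barrier of 27.5 kcal/mol. The blind guess of 35.0 kcal/mol for the barrier was 7.5 kcal/mol too high. And what separates the two sides of the step? The calculation gives a reaction energy of 12.2 kcal/mol from start to end of the path, the products staying together as an ion pair. A single conformer and arrangement of the partners was followed, and a lower one may exist.

How much of each bond is present at the transition state? Here GFN2-xTB provided both the charges and the Wiberg bond orders. The saddle point shows a bond order of 0.49 for C7-N3 at the transition state and a bond order of 0.84 for C7-Cl4.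

Those are orders, and the lengths remain to be asked about. What of the bond that forms? The optimised structures show a C7-N3 distance of 1.48 Å in the path's last minimum and a C7-N3 distance of 1.81 Å in the transition state. The forecast of 1.68 Å for C7-N3 ended up 0.13 Å too short. And the bond that breaks, how long is it in each picture? The computed geometries have C7-Cl4 at 1.74 Å at the reactant end of the path and a C7-Cl4 distance of 1.85 Å at the saddle. The forecast of 2.30 Å for C7-Cl4 proved 0.45 Å too long. The potential aims to copy ωB97M-V with def2-TZVPD. The energy of the saddle point was lowered by three tenths of a kcal/mol, to match DFT on related steps. A hydrogen bond that is not drawn joins a hydrogen on nitrogen of the pyrrolidine to a ring nitrogen of the substrate at the end.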